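Question: for the shift of the methoxy group in `[H]/N=C(/C=C(C)C)OC`, how does the computed barrier differ among the levels applied to the same set of optimised geometries?

Answer. The bonds come from the labelled reaction `[H]/N=[C:1](\[O:4]C)[CH:7]=[C:8](C)C>>C[O:4][C:8](C)(C)[CH:7]=[C:1]=N`. C8-O4 forms and C1-O4 breaks. The methoxy oxygen O4 leaves the imidate carbon C1 and ends on C8, the alkene carbon that bears two methyl groups. C7 lies between these two carbons and keeps its hydrogen. In the drawn structures C8-C7 drops to a single bond, and C1-C7 rises to a double bond. C1 keeps its double bond to nitrogen, so in the product `C[O:4][C:8](C)(C)[CH:7]=[C:1]=N` it carries two double bonds in a row. At the saddle point the reacting atoms O4, C1, C7 and C8 form a ring of four atoms.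

The saddle point and the minima on both sides of it were optimised at B3LYP-D3(BJ)/def2-SVP in the gas phase. Each of the other levels enters as a single point on those geometries. Two things are open. What does going from the geometry's own level to each of the other levels do to the barrier? And how high is the barrier at each of them?

A convention is needed for the energies: what follows is electronic energy at B3LYP-D3(BJ)/def2-SVP in the gas phase wherever nothing else is named, with each barrier counted from the minimum at the reactant end of the path.

The shifts are taken in the order of the level names. For the methoxy shift, in electronic energy in the gas phase, the change from B3LYP-D3(BJ)/def2-SVP to M06-2X/def2-TZVP//B3LYP-D3(BJ)/def2-SVP raises the barrier, counted from the minimum at the reactant end of the path, by 5.1 kcal/mol. With the remaining level, in electronic energy in the gas phase, the change from B3LYP-D3(BJ)/def2-SVP to ωB97M-V/def2-TZVP//B3LYP-D3(BJ)/def2-SVP raises the barrier, counted from the minimum at the reactant end of the path, by 1.4 kcal/mol.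

Now the barriers themselves, in the same order. For the passage of O4 through the four-membered ring of reacting atoms, on the geometries optimised at B3LYP-D3(BJ)/def2-SVP, the saddle point's and those of the minima on both sides, the barrier in electronic energy above the minimum at the reactant end of the path in the gas phase comes to 66.3 kcal/mol at B3LYP-D3(BJ)/def2-SVP, 71.4 kcal/mol at M06-2X/def2-TZVP and 67.7 kcal/mol at ωB97M-V/def2-TZVP.

The reaction energies make a paragraph of their own. From `[H]/N=C(/C=C(C)C)OC` to `COC(C)(C)C=C=N` the calculation finds a reaction energy of 21.1 kcal/mol in electronic energy between the minima at the two ends of the path at B3LYP-D3(BJ)/def2-SVP in the gas phase. The single points on the two minima yield a reaction energy of 17.9 kcal/mol in electronic energy between the minima at the two ends of the path at M06-2X/def2-TZVP//B3LYP-D3(BJ)/def2-SVP in the gas phase. The remaining level closes the list with a reaction energy of 18.5 kcal/mol in electronic energy between the minima at the two ends of the path at ωB97M-V/def2-TZVP//B3LYP-D3(BJ)/def2-SVP in the gas phase.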